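Take this step and read off the groups on its reacting atoms: `C1COC([C:8]#[N+:2][S-:9])O1.C1C[C:7](=[O:3])CCO1>>C1C[C:7]2(CCO1)[C:8](C1OCCO1)=[N:2][S:9][O:3]2`. What sits on C8? One carbon of a five-membered ring that holds two oxygen atoms, and both of those oxygens are bonded to that carbon. C8 is tied to N2 by a triple bond, N2 carries a formal positive charge, and the chain ends at S9, which carries a formal negative charge. Now the other partner. C7 bears O3 as a carbonyl group and stands in a six-membered ring, with a methylene group on each side and the ring oxygen opposite it.

What must change to get from left to right? Two bonds form, C8-C7 and S9-O3. C7-O3 drops to a single bond, and C8-N2, drawn triple on the left, is drawn double on the right. You can now count the new ring: C7, C8, N2, S9 and O3 make five members, and C7 belongs to the six-membered ring as well.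

The step drawn here, read from left to right, is a 1,3-dipolar cycloaddition of a nitrile sulfide to a carbonyl group.

This way round is one of two ways in which these two partners could add; calculation alone does not settle which way such partners take in an experiment.

Now to the energies. The saddle point and the minima on both sides were optimised at B3LYP-D3(BJ)/def2-SVP, and each other level you meet here is a single point on those geometries. Two questions are open. How high does the barrier come out at each of those levels? And how far does each figure lie from the one at the geometry's own level?

The setting, unless another is named: electronic energy, B3LYP-D3(BJ)/def2-SVP, the gas phase, with a barrier measured from the separated molecules.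

Your starting figure is a 14.3 kcal/mol barrier above the separated molecules, in electronic energy at B3LYP-D3(BJ)/def2-SVP in the gas phase. What does the first single point give you? It yields a 20.0 kcal/mol barrier above the separated molecules, in electronic energy at M06-2X/6-311+G(d,p)//B3LYP-D3(BJ)/def2-SVP in the gas phase. The next one, with another basis set, shows a 21.6 kcal/mol barrier above the separated molecules, in electronic energy at M06-2X/def2-TZVP//B3LYP-D3(BJ)/def2-SVP in the gas phase. Then comes a different functional, and with it a 20.1 kcal/mol barrier above the separated molecules, in electronic energy at ωB97X-D/6-311+G(d,p)//B3LYP-D3(BJ)/def2-SVP in the gas phase.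

What about the energy of the whole step? The geometry's own level has a reaction energy of -18.2 kcal/mol between the separate, relaxed molecules of the two sides, in electronic energy at B3LYP-D3(BJ)/def2-SVP in the gas phase. In the same order of levels, you next meet a reaction energy of -21.1 kcal/mol between the separate, relaxed molecules of the two sides, in electronic energy at M06-2X/6-311+G(d,p)//B3LYP-D3(BJ)/def2-SVP in the gas phase. After it stands a reaction energy of -23.8 kcal/mol between the separate, relaxed molecules of the two sides, in electronic energy at M06-2X/def2-TZVP//B3LYP-D3(BJ)/def2-SVP in the gas phase. The last of the four is a reaction energy of -19.3 kcal/mol between the separate, relaxed molecules of the two sides, in electronic energy at ωB97X-D/6-311+G(d,p)//B3LYP-D3(BJ)/def2-SVP in the gas phase.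

Now return to the barrier and take the second question, level by level. With B3LYP-D3(BJ)/def2-SVP as the reference, M06-2X/6-311+G(d,p)//B3LYP-D3(BJ)/def2-SVP gives a barrier, counted from the separated molecules, that is 5.7 kcal/mol higher, in electronic energy in the gas phase. Change the basis set, and with B3LYP-D3(BJ)/def2-SVP as the reference, M06-2X/def2-TZVP//B3LYP-D3(BJ)/def2-SVP gives a barrier, counted from the separated molecules, that is 7.3 kcal/mol higher, in electronic energy in the gas phase. For the remaining level, with B3LYP-D3(BJ)/def2-SVP as the reference, ωB97X-D/6-311+G(d,p)//B3LYP-D3(BJ)/def2-SVP gives a barrier, counted from the separated molecules, that is 5.8 kcal/mol higher, in electronic energy in the gas phase.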